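How high is the barrier when this substrate meets the furan, and how long are the two forming bonds at the transition state?

Let us begin with what is drawn: `c1cc2[nH]cc(c2cc1OC)/[CH:7]=[CH:9]/C(c1nccnc1)=O.o1[cH:5][cH:1][cH:4][cH:6]1>>[nH]1cc(c2c1ccc(c2)OC)[C@H:7]1[C@H:9](C(=O)c2nccnc2)[C@H:5]2O[C@@H:6]1[CH:4]=[CH:1]2`. Read left to right, the step is a Diels-Alder reaction. In the substrate, C7 and C9 share the alkene double bond. C7 carries the methoxyindole ring system, and C9 carries a ketone whose other side is a pyrazine ring. In the furan, the oxygen is bonded to C5 and C6, and the carbons run C6, C4, C1, C5 around the ring. The drawn product has two new bonds, C7-C6 and C9-C5. C7-C9 turns into a single bond. C4-C1 turns into a double bond, while C6-C4 and C1-C5 drop to single bonds. The furan oxygen now bridges C5 and C6.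

Now put yourself in the place of somebody with only these drawings in hand. The forecaster saw the structures, the changing bonds, the method and the questions, but no number. The forecaster reasoned that furan would be a poor diene because it gives up aromatic stabilisation on reaction. The forecaster judged the alkene to be only moderately activated. The forecaster thought that the ketone and the electron-poor pyrazine ring would pull electron density from C7, and that the methoxyindole on C7 would push density back and lose its extended conjugation at the transition state. It also expected the stabilising contact of the flat partners to be lost at the transition state, which would add to the apparent barrier. The forecaster concluded that these effects would all push the barrier up.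

For the geometry, the forecaster expected the polarisation to make the transition state asynchronous. It reasoned that C7-C6 should be the shorter forming bond and C9-C5 the longer one because the developing charge would be stabilised as an enolate on the carbonyl side and as an oxocarbenium-like centre on furan. It expected the indole donor to temper this asynchronicity.

Now for the calculation. The source of both geometries and energies is the neural network potential OrbMol v2. The potential was trained to match ωB97M-V/def2-TZVPD. A small network trained on related steps at the potential's target DFT level corrected geometries and energies alike. Numbers mean gas-phase electronic energy, counted from the partners' complex. For this step the computation returns a 25.7 kcal/mol barrier. The blind forecast of 27.0 kcal/mol for the barrier lay 1.3 kcal/mol too high. This step carries a -2.7 kcal/mol reaction energy, between the minima at either end. The start is one located arrangement of the partners, in one conformer, which need not be the lowest.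

Next, look at the bonds at the transition state. Wiberg bond orders and charges were computed with GFN2-xTB. The alkene bond shows a C7-C9 bond order of 1.32 at the transition state. Around the furan ring, the transition state carries a C6-C4 bond order of 1.26, a C4-C1 bond order of 1.56 and a C1-C5 bond order of 1.32. The two forming bonds have a C7-C6 bond order of 0.46 and a C9-C5 bond order of 0.29.

Now the lengths you asked about. The saddle point has a C7-C6 separation of 1.97 Å at the transition state, against C7-C6 measuring 1.56 Å in the path's last minimum. The blind guess of 2.10 Å for C7-C6 in the transition structure ended up 0.13 Å too long. The other forming bond shows C9-C5 of length 2.22 Å at the transition state, against C9-C5 measuring 1.57 Å at the product end of the path. The blind guess of 2.40 Å for C9-C5 at the saddle lay 0.18 Å too long. The carbonyl group on the alkene lies under the diene (endo), and the other approach is not told here.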